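The bonds to be made and broken can be read off `COC(=O)Oc1cccc[c:3]1[N+:1]#[C-:8]>>COC(=O)Oc1cccc[c:3]1[C:8]#[N:1]`: C3-C8 forms and C3-N1 breaks. As drawn, from left to right, this step is a rearrangement of an isocyanide to a nitrile. In the reactant the ring carbon C3 carries N1, which bears a formal positive charge, and N1 carries the terminal C8, which bears a formal negative charge. In the product C3 carries C8 directly, N1 is the terminal atom, and neither atom bears a formal charge. The carbonate group on the ring carbon next to C3 appears unchanged on both sides. One species enters and one leaves, and both contain the same atoms. Two questions are open. How high does the saddle point between these two structures stand above the reactant? And how many different values can that one height take, depending on the kind of energy in which it is quoted?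

Energies are given in electronic energy at ωB97M-V/def2-TZVP//B3LYP-D3(BJ)/def2-SVP in the gas phase, unless something else is named, and a barrier is counted from the reactant at its lowest located minimum. The computed starting figure is a 38.0 kcal/mol barrier in electronic energy above the reactant at its lowest located minimum at ωB97M-V/def2-TZVP//B3LYP-D3(BJ)/def2-SVP in the gas phase. This figure treats the nuclei as standing still at each stationary point. Zero-point energy is the vibrational energy that a molecule retains even in its lowest vibrational state. Counted with that term at both structures, the step has a 36.4 kcal/mol barrier in electronic energy with zero-point energy above the reactant at its lowest located minimum at ωB97M-V/def2-TZVP//B3LYP-D3(BJ)/def2-SVP in the gas phase. Enthalpy is the next kind of energy, and the calculation arrives at a 36.3 kcal/mol barrier in enthalpy above the reactant at its lowest located minimum at ωB97M-V/def2-TZVP//B3LYP-D3(BJ)/def2-SVP in the gas phase. Stated as a correction, going from electronic energy to enthalpy at B3LYP-D3(BJ)/def2-SVP in the gas phase lowers the barrier, counted from the reactant at its lowest located minimum, by 1.7 kcal/mol. Free energy comes next, and its harmonic form gives a 36.1 kcal/mol barrier in free energy (harmonic, 1 atm) above the reactant at its lowest located minimum at ωB97M-V/def2-TZVP//B3LYP-D3(BJ)/def2-SVP in the gas phase. Stated in the same way, going from electronic energy to free energy (harmonic, 1 atm) at B3LYP-D3(BJ)/def2-SVP in the gas phase lowers the barrier, counted from the reactant at its lowest located minimum, by 1.9 kcal/mol. Two choices remain inside the free energy: the treatment of the low modes and the standard state. With the low modes handled after Grimme, the saddle point stands at a 36.4 kcal/mol barrier in free energy (low modes after Grimme, 1 atm) above the reactant at its lowest located minimum at ωB97M-V/def2-TZVP//B3LYP-D3(BJ)/def2-SVP in the gas phase. The standard state is the final choice, and the harmonic treatment then shows a 36.1 kcal/mol barrier in free energy (harmonic, 1 M) above the reactant at its lowest located minimum at ωB97M-V/def2-TZVP//B3LYP-D3(BJ)/def2-SVP in the gas phase. With the low modes after Grimme, the saddle point shows a 36.4 kcal/mol barrier in free energy (low modes after Grimme, 1 M) above the reactant at its lowest located minimum at ωB97M-V/def2-TZVP//B3LYP-D3(BJ)/def2-SVP in the gas phase.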